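You are looking at what the forecaster had in front of it: the structures, the bonds that change, the level and the medium. What it could not see was any number of the calculation, so it had no length, no energy and no charge to work from. Here is the drawing it was given: `c1ccc([N+:7](=[CH2:1])[O-:2])cc1.O=C1OC[CH:4]=[CH:6]1>>O=C1OC[C@H:4]2[CH2:1][N:7](c3ccccc3)[O:2][C@@H:6]12`

The step drawn here, read from left to right, is a 1,3-dipolar cycloaddition of a nitrone to an alkene. Partner A is `[CH2:1]=[N+:7]([O-:2])c1ccccc1`, which bears C1, O2 and N7, and partner B is `O=C1[CH:6]=[CH:4]CO1`, which bears C4 and C6.

Read the drawing with me. In partner A, C1 is a methylene end double-bonded to N7. N7 carries a phenyl ring and a formal plus charge, and O2 on N7 carries a formal minus charge. In partner B, C4 and C6 share a double bond inside a ring of five atoms. C6 is joined to the carbonyl carbon of that ring, and C4 to its methylene carbon. What must happen? C1-C4 forms and O2-C6 forms, while C1-N7 drops to a single bond and C4-C6 drops to a single bond. The new ring in the product runs through C1, N7, O2, C6 and C4, so it has five atoms.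

What would you reason from this alone? The forecaster reasoned that the ring carbonyl would pull electron density from C6. It reasoned that this would make C6 the natural partner for O2, and that C4 would pair with C1, but it mistook the polarity: the carbonyl makes C4, not C6, the electrophilic end of the alkene. It expected the polarised dipole to close the two new bonds unevenly. C1-C4 should be the shorter at the transition state, and O2-C6 should be the longer. It guessed a single distance for each bond.

What about the height of the barrier? The forecaster thought that the phenyl group would lower the nitrone's reactivity somewhat. It assumed that the alkene would be only moderately activated, and it expected a barrier from those two points, counted from the complex of the two partners. And the look of the transition state? The forecaster judged that both forming bonds would still be long next to their final lengths, and it concluded that the transition state would be early.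

Now turn to the calculation, which follows the exo path. The path runs in one stage. Begin with the carbon-carbon bond. Your yardstick is the product, with C1-C4 measuring 1.55 Å at the product end of the path. The saddle point has C1-C4 measuring 2.11 Å at the transition state. The forecast of 2.20 Å for C1-C4 came out 0.09 Å too long, which counts as a hit.

Do the same for the carbon-oxygen bond. Its yardstick is O2-C6 measuring 1.45 Å at the product end of the path, and the saddle point has O2-C6 measuring 2.21 Å at the transition state. The forecast of 2.40 Å for O2-C6 came out 0.19 Å too long.

The next question is the look of the transition state, and for that you need a second measure. Charges are IAO charges and bond orders are Wiberg bond orders in the IAO basis, at B3LYP-D3(BJ)/def2-SVP. On the forming side the calculation finds C1-C4 with a bond order of 0.42 at the transition state and O2-C6 with a bond order of 0.29. Around the ring, the bonds of the two partners show C1-N7 with a bond order of 1.32, C4-C6 with a bond order of 1.46 and N7-O2 with a bond order of 1.25. Now set the forming bonds against their end point. C1-C4 has made 44% of its change in bond order, and O2-C6 has made 31% of its change in bond order. The two forming bonds have made 37% of their change in bond order on average, and the structure has a synchronicity of 0.82 at the transition state. The blind forecast that the transition state would be early holds: the transition state is early.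

Has charge crossed from one partner to the other? Partner A has given up 0.05 e of charge at the transition state, and partner B has taken up 0.05 e of charge at the transition state. Which pairing of frontier orbitals lies closer? The gap from the HOMO of partner B to the LUMO of partner A at B3LYP-D3(BJ)/def2-SVP, 6.0 eV, is larger than the gap from the HOMO of partner A to the LUMO of partner B at B3LYP-D3(BJ)/def2-SVP, 4.7 eV.

That leaves the energies. What follows is electronic energy at ωB97M-V/def2-TZVP on geometries from B3LYP-D3(BJ)/def2-SVP in the gas phase, with each barrier counted from the complex of the two partners, wherever nothing else is named. What does it cost to bend the two partners into this shape, and what comes back? The 11.1 kcal/mol of electronic energy to distort partner A, the 9.2 kcal/mol of electronic energy to distort partner B and the electronic interaction energy of -17.0 kcal/mol between them add up to the barrier of 3.3 kcal/mol in electronic energy above the separated molecules at B3LYP-D3(BJ)/def2-SVP in the gas phase. Over the whole step the calculation arrives at a reaction energy that comes to -22.3 kcal/mol between the minima at the two ends of the path, in electronic energy at ωB97M-V/def2-TZVP//B3LYP-D3(BJ)/def2-SVP in the gas phase. How high is the climb from the complex? The step has to clear a 19.9 kcal/mol barrier above the complex of the two partners, in electronic energy at ωB97M-V/def2-TZVP//B3LYP-D3(BJ)/def2-SVP in the gas phase. The blind forecast of 15.0 kcal/mol for the barrier in electronic energy above the complex of the two partners at ωB97M-V/def2-TZVP//B3LYP-D3(BJ)/def2-SVP in the gas phase came out 4.9 kcal/mol too low.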